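The bonds to make and break are read off the drawing `CCC(=O)[N:5]=[S@:9](C)[C:3](C)(C)[CH3:6]>>CCC(=O)[NH:5][S:9]C.C[C:3](C)=[CH2:6]`: H6-N5 forms, H6-C6 breaks and C3-S9 breaks. The step drawn here, read from left to right, is a syn elimination of a sulfilimine over five centres, the nitrogen taking the beta hydrogen, giving an alkene and a sulfenamide. The left side is one molecule, `CCC(=O)[N:5]=[S@:9](C)[C:3](C)(C)[CH3:6]`. Its sulfur, S9, carries a methyl group, the doubly bonded nitrogen N5, and C3, and the drawing specifies the configuration at S9. N5 bears a propanoyl group through its carbonyl carbon and holds no hydrogen. C3 bears no hydrogen either: beyond S9 it holds two methyl groups and C6, a third methyl carbon, and H6 is one of the three hydrogens on C6. The right side is two molecules. One is the sulfenamide `CCC(=O)[NH:5][S:9]C`, in which N5 holds the former H6, the propanoyl group and S9, and S9 has only N5 and a methyl group as partners. The nitrogen-sulfur bond, drawn double on the left, is drawn single here. The other is the alkene `[CH2:6]=[C:3](C)C`, where C6 is a methylene end and C3 carries two methyl groups. C6-C3 rises to a double bond. All three species are drawn neutral. By reaction energy is meant the difference between the separate, relaxed molecules of the two sides; the energies are electronic, in the gas phase; one set of geometries, optimised at B3LYP-D3(BJ)/def2-SVP, serves both levels. At B3LYP/def2-SVP this step's reaction energy is -12.3 kcal/mol; at B3LYP-D3(BJ)/def2-SVP it is -3.2 kcal/mol: a shift of +9.1 kcal/mol. In this class, with 95 steps counted, the median shift is +6.2 kcal/mol and eight of ten fall between +5.5 kcal/mol and +9.0 kcal/mol; this step, one of those counted, lies over that span. On a further step of the class, add 6.2 kcal/mol to the value at B3LYP/def2-SVP, and the result estimates that step's reaction energy at B3LYP-D3(BJ)/def2-SVP, allowing 2.8 kcal/mol (how far that span reaches from its median); it is the shift's spread that the margin measures: how near either level comes to the true value is another matter. On this step: -12.3 kcal/mol plus 6.2 kcal/mol gives -6.1 kcal/mol; at B3LYP-D3(BJ)/def2-SVP the calculation gives -3.2 kcal/mol; the two values lie 2.9 kcal/mol apart, outside the margin; without the median shift the two values lie 9.1 kcal/mol apart.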